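Let us put the step on the board: `CC[C:6](C)=[N+:8]=[N-:1].N#CC[C:2]#[CH:4]>>CC[C@:6]1(C)[N:8]=[N:1][CH:4]=[C:2]1CC#N`.

Two bonds have to be made. C6-C2 forms between the diazo carbon and the internal alkyne carbon, and N1-C4 forms between the end nitrogen and the terminal alkyne carbon. As drawn, no bond breaks outright. C6-N8 drops to a single bond, and C2-C4, drawn triple on the left, is drawn double on the right. Now we read the product: C6, N8, N1, C4 and C2 make a five-membered ring. C6 keeps its methyl and ethyl groups, C2 keeps the cyanomethyl group, and C4 keeps its hydrogen.

The step drawn here, read from left to right, is a 1,3-dipolar cycloaddition of a diazo compound to an alkyne.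

We locate the saddle point, where the reacting atoms form a ring of five atoms, and the minima on both sides by optimising at B3LYP-D3(BJ)/def2-SVP. Every other level we quote is a single point on those geometries. So we have three questions for the board. How high does the saddle point lie over the separated molecules? How far does that number depend on the level we read it at? And what energy lies between the two ends of the step?

Unless something else is named, barriers are counted from the separated molecules and given in electronic energy, in the gas phase, at B3LYP-D3(BJ)/def2-SVP.

Our starting entry for the barrier is an 8.2 kcal/mol barrier in electronic energy above the separated molecules at B3LYP-D3(BJ)/def2-SVP in the gas phase. Now we keep the structures and write down the single points, one name after another. The first single point gives a 15.2 kcal/mol barrier in electronic energy above the separated molecules at B3LYP/6-31G(d)//B3LYP-D3(BJ)/def2-SVP in the gas phase. Beside it we write an 11.6 kcal/mol barrier in electronic energy above the separated molecules at ωB97M-V/def2-TZVP//B3LYP-D3(BJ)/def2-SVP in the gas phase. The third single point returns an 11.3 kcal/mol barrier in electronic energy above the separated molecules at ωB97X-D/6-311+G(d,p)//B3LYP-D3(BJ)/def2-SVP in the gas phase.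

Now the other end of the path. What lies between the separated molecules and the ring `CC[C@]1(C)N=NC=C1CC#N`? The optimised structures yield a reaction energy that comes to -59.5 kcal/mol in electronic energy between the separate, relaxed molecules of the two sides at B3LYP-D3(BJ)/def2-SVP in the gas phase. With the first single point we have a reaction energy that comes to -54.3 kcal/mol in electronic energy between the separate, relaxed molecules of the two sides at B3LYP/6-31G(d)//B3LYP-D3(BJ)/def2-SVP in the gas phase. The second brings a reaction energy that comes to -62.8 kcal/mol in electronic energy between the separate, relaxed molecules of the two sides at ωB97M-V/def2-TZVP//B3LYP-D3(BJ)/def2-SVP in the gas phase. The third brings a reaction energy that comes to -63.5 kcal/mol in electronic energy between the separate, relaxed molecules of the two sides at ωB97X-D/6-311+G(d,p)//B3LYP-D3(BJ)/def2-SVP in the gas phase.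

What, then, is the shift in the barrier for each name on the board? Taking the levels in the same order, set against B3LYP-D3(BJ)/def2-SVP, B3LYP/6-31G(d)//B3LYP-D3(BJ)/def2-SVP raises the barrier, counted from the separated molecules, by 7.0 kcal/mol; both barriers are in electronic energy in the gas phase. Turning to the next name, set against B3LYP-D3(BJ)/def2-SVP, ωB97M-V/def2-TZVP//B3LYP-D3(BJ)/def2-SVP raises the barrier, counted from the separated molecules, by 3.4 kcal/mol; both barriers are in electronic energy in the gas phase. And for the last name, set against B3LYP-D3(BJ)/def2-SVP, ωB97X-D/6-311+G(d,p)//B3LYP-D3(BJ)/def2-SVP raises the barrier, counted from the separated molecules, by 3.1 kcal/mol; both barriers are in electronic energy in the gas phase.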